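The first reactant, `C[N-:3][N+:2]#[C:1]C(F)(F)F`, holds a chain of three reacting atoms. N3 carries a methyl group and the formal negative charge. N2, its neighbour, carries the formal positive charge and is joined to C1 by a triple bond. C1 bears the trifluoromethyl group. The second reactant, `C/[CH:8]=[CH:7]\CCC`, has its double bond between C7 and C8; C7 bears a propyl group and C8 a methyl group. The reaction as drawn is `C[N-:3][N+:2]#[C:1]C(F)(F)F.CCC/[CH:7]=[CH:8]\C>>CCC[C@@H:7]1[N:3](C)[N:2]=[C:1](C(F)(F)F)[C@@H:8]1C`.

The step drawn here, read from left to right, is a 1,3-dipolar cycloaddition of a nitrile imine to an alkene. N3 and C1, the two ends of the chain, each take up one carbon of the double bond. Two bonds form, C1-C8 and N3-C7. C8-C7 drops to a single bond, and C1-N2 drops to a double bond. The product holds a five-membered ring with one carbon-nitrogen double bond. N3 keeps its methyl group, C1 its trifluoromethyl group, C7 its propyl group and C8 its methyl group. Both C7 and C8 are drawn as stereocentres in the product.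

The structures alone leave open the height of the climb and the place of its summit. Unless the sentence names something else, read every energy as electronic energy at B3LYP-D3(BJ)/def2-SVP in the gas phase and every barrier as measured from the complex of the two partners. By bond order is meant the Wiberg bond order in the IAO basis.

Where does the transition state lie? The transition state comes at 32% of the stretch of the path in which the bonds change. At the transition state the reacting atoms C1, N2, N3, C7 and C8 form a ring of five atoms. What separates C1 from C8 and N3 from C7 at that place? Once 32% of the stretch of the path in which the bonds change lies behind, the electronic energy at B3LYP-D3(BJ)/def2-SVP in the gas phase has come to 9.0 kcal/mol above the complex of the two partners; C1-C8 measures 2.37 Å (bond order 0.23), N3-C7 measures 2.46 Å (0.19).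

How high is the barrier? The calculation gives a 9.0 kcal/mol barrier above the complex of the two partners, in electronic energy at B3LYP-D3(BJ)/def2-SVP in the gas phase. Beside it stands an 11.7 kcal/mol barrier above the complex of the two partners, in electronic energy at ωB97M-V/def2-TZVP//B3LYP-D3(BJ)/def2-SVP in the gas phase.

Does the transition state count as early or as late? At the transition state the two forming bonds stand, on average, at 21% of their change in bond order; under 40% counts as early and over 60% as late, so it is early; the per cent of the stretch measures something else, the place on the way. Along the path the bonds change in one stage.

How do C1-C8 and N3-C7 stand close to the end of the stretch? Once 97% of the stretch of the path in which the bonds change lies behind, the electronic energy at B3LYP-D3(BJ)/def2-SVP in the gas phase has come to 40.9 kcal/mol below the complex of the two partners; C1-C8 measures 1.59 Å (bond order 0.96), N3-C7 measures 1.70 Å (0.86). The point at 97% of that stretch is not the path's end: its energy stands 23.1 kcal/mol above the minimum at the product end of the path. The whole step comes out with a reaction energy of -64.0 kcal/mol between the minima at the two ends of the path, in electronic energy at B3LYP-D3(BJ)/def2-SVP in the gas phase.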